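The hydroxymethyl member: `OC[C:1](/[CH:2]=[CH:5]\[CH:6]=[CH2:8])=[CH2:7]>>OC[C:1]1=[CH:2][CH:5]=[CH:6][CH2:8][CH2:7]1`. The 4-acetylphenyl member: `CC(=O)c1ccc([C:1](/[CH:2]=[CH:5]\[CH:6]=[CH2:8])=[CH2:7])cc1>>CC(=O)c1ccc([C:1]2=[CH:2][CH:5]=[CH:6][CH2:8][CH2:7]2)cc1`. Each of the two reactions drawn here, read from left to right, is a 6 pi electrocyclic ring closure.

One thing differs between the two structures: the group on C1. The hydroxymethyl member has a hydroxymethyl group there, a saturated carbon carrying a hydroxyl. The 4-acetylphenyl member has a benzene ring there, joined to C1 through one ring carbon, with an acetyl group on the ring carbon opposite. The rest of the drawing is common to both: an open chain of six carbons in the sequence C7, C1, C2, C5, C6, C8, with double bonds C1-C7, C5-C2 and C8-C6 alternating with single bonds C2-C1 and C6-C5. Across the C5-C2 double bond, C1 and C6 stand cis. The chain ends, C7 and C8, are methylene ends. The ring closes through one new bond, C8-C7, and no bond breaks. As drawn, C1-C7, C5-C2 and C8-C6 each drop to a single bond, and C2-C1 and C6-C5 each rise to a double bond. The changed group sits on C1, an atom directly bonded to C7, one end of the new bond. C1 itself gets no new neighbour, and its bonds to C2 and C7 both change order. Each product is a cyclohexadiene, a six-membered carbon ring, and it carries the group of its member on a carbon of one ring double bond.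

At 1.0 kcal/mol or less a gap counts as too close to call; either member's barrier starts from the reactant at its lowest located minimum; the barriers are given in electronic energy, all of them at B3LYP-D3(BJ)/def2-SVP; the energies in both media rest on the geometries optimised in the gas phase. The hydroxymethyl member's barrier stands at 26.0 kcal/mol and the 4-acetylphenyl member's at 24.0 kcal/mol in the gas phase; between the two lies a gap of 2.0 kcal/mol, the 4-acetylphenyl member being the lower. In a conductor-like polarizable continuum model of acetonitrile the barrier is 25.8 kcal/mol for the hydroxymethyl member and 23.6 kcal/mol for the 4-acetylphenyl member; the gap is 2.2 kcal/mol, and the lower barrier is the 4-acetylphenyl member's. The hydroxymethyl member's barrier moves by -0.2 kcal/mol from the gas phase to the conductor-like model of acetonitrile, the 4-acetylphenyl member's by -0.4 kcal/mol; taken as the 4-acetylphenyl member's barrier less the hydroxymethyl member's, the gap is -2.0 kcal/mol in the gas phase and -2.2 kcal/mol in the conductor-like model of acetonitrile, a move of 0.2 kcal/mol. Over 114 counted pairs, made of 94 reactions of this class, the sizes of the moves have these medians: 0.2 kcal/mol for a barrier, 0.2 kcal/mol for a gap; for eight of ten gaps the move is 0.6 kcal/mol or less; of the 77 pairs whose gap is called in the gas phase, the order in the conductor-like model of acetonitrile is the same in 69, the reverse in none and too close to call in 8; the count takes in this pair too. As for a further pair of this class, carry the gap over from the gas phase to the conductor-like model of acetonitrile unchanged and allow 0.6 kcal/mol, which covers eight cases of ten; a barrier by itself moves by 0.2 kcal/mol in the median, no further than a gap (0.2 kcal/mol); how true the continuum model is lies outside these numbers. Here the gap moves by 0.2 kcal/mol, which is within the allowance of 0.6 kcal/mol; and the order stands: the lower barrier is the 4-acetylphenyl member's in the gas phase and in the conductor-like model of acetonitrile.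

How often such an estimate holds was counted on some computed cases of the class; for further cases it may hold less often.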